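Let us look first at what sits where in the step on the board: `COC(=O)[C:8]1=[C:4]([Si](C)(C)C)[CH2:6][N:9]=[N:1][CH2:3]1>>COC(=O)[C:8]([C:4]([Si](C)(C)C)=[CH2:6])=[CH2:3].[N:9]#[N:1]`. The ester group stands on C8 and the trimethylsilyl group on C4, and these two carbons share the ring double bond. Next along the ring come the two methylene carbons, C3 joined to C8 and C6 joined to C4. Each methylene carbon carries one nitrogen, N1 on C3 and N9 on C6, and the two nitrogens are joined by a double bond. That closes a ring of six atoms. So neither substituent stands on a carbon that loses its bond to nitrogen; both stand one atom away.

As drawn, from left to right, this step is a retro-Diels-Alder loss of dinitrogen from a 3,6-dihydropyridazine to a diene.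

Going round the ring as drawn, we see C3-N1 and C6-N9 break. C6-C4 rises to a double bond, C8-C3 rises to a double bond, and C4-C8 drops to a single bond. The two nitrogens leave as `N#N`, and the carbon skeleton remains as `C=C(C(=C)[Si](C)(C)C)C(=O)OC`.

What should this cost, and what should it pay? The forecaster reasoned that the strength of the nitrogen-nitrogen multiple bond should make this loss cheaper than a retro reaction that releases an alkene. The forecaster expected the two substituents to shave something off the barrier of the bare ring. The forecaster argued that the very stable triple bond of dinitrogen and a conjugated diene should make the step strongly exothermic.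

Now we need numbers, and with them a convention: barriers are counted from the reactant at its lowest located minimum; unless something else is named they are given in electronic energy, in the gas phase, at ωB97M-V/def2-TZVP//B3LYP-D3(BJ)/def2-SVP. How high is the saddle point? The calculation finds a barrier of 13.4 kcal/mol in electronic energy above the reactant at its lowest located minimum at ωB97M-V/def2-TZVP//B3LYP-D3(BJ)/def2-SVP in the gas phase. The blind forecast of 27.0 kcal/mol for the barrier in electronic energy above the reactant at its lowest located minimum at ωB97M-V/def2-TZVP//B3LYP-D3(BJ)/def2-SVP in the gas phase was 13.6 kcal/mol too high.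

Now the level of theory. Keeping the structures of the saddle point and of the minima on both sides as B3LYP-D3(BJ)/def2-SVP gave them, the barrier in electronic energy above the reactant at its lowest located minimum in the gas phase is 10.6 kcal/mol at B3LYP-D3(BJ)/def2-SVP, 8.8 kcal/mol at B3LYP-D3(BJ)/def2-TZVP, 13.1 kcal/mol at PBE0-D3(BJ)/def2-TZVP, 14.7 kcal/mol at ωB97X-D/6-311+G(d,p) and 13.4 kcal/mol at ωB97M-V/def2-TZVP.

We can also set each level against the one that made the geometries. Going from B3LYP-D3(BJ)/def2-SVP to B3LYP-D3(BJ)/def2-TZVP//B3LYP-D3(BJ)/def2-SVP, in electronic energy in the gas phase, lowers the barrier, counted from the reactant at its lowest located minimum, by 1.7 kcal/mol. Going from B3LYP-D3(BJ)/def2-SVP to PBE0-D3(BJ)/def2-TZVP//B3LYP-D3(BJ)/def2-SVP, in electronic energy in the gas phase, raises the barrier, counted from the reactant at its lowest located minimum, by 2.5 kcal/mol. Next, going from B3LYP-D3(BJ)/def2-SVP to ωB97X-D/6-311+G(d,p)//B3LYP-D3(BJ)/def2-SVP, in electronic energy in the gas phase, raises the barrier, counted from the reactant at its lowest located minimum, by 4.1 kcal/mol.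

Where does the step lead? The path ends with a -34.1 kcal/mol reaction energy in electronic energy between the minima at the two ends of the path at ωB97M-V/def2-TZVP//B3LYP-D3(BJ)/def2-SVP in the gas phase. We also note a -28.9 kcal/mol reaction energy in electronic energy between the minima at the two ends of the path at B3LYP-D3(BJ)/def2-SVP in the gas phase. We add a -32.6 kcal/mol reaction energy in electronic energy between the separate, relaxed molecules of the two sides at ωB97M-V/def2-TZVP//B3LYP-D3(BJ)/def2-SVP in the gas phase. The blind forecast of -46.0 kcal/mol for the reaction energy in electronic energy between the separate, relaxed molecules of the two sides at ωB97M-V/def2-TZVP//B3LYP-D3(BJ)/def2-SVP in the gas phase was 13.4 kcal/mol too low.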